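Which bonds have to be made and broken in `C1CC([C@@H:6]2[C@H:3]3[CH:11]=[CH:8][C@H:7]([CH:9]=[CH:2]3)[CH2:10]2)C1>>[cH:8]1[cH:11][cH:3][cH:2][cH:9][cH:7]1.C1CC([CH:6]=[CH2:10])C1`, and what stands on each side? The step drawn here, read from left to right, is a retro-Diels-Alder loss of an alkene from a bicyclooctadiene to an arene. C3-C6 and C7-C10 break, and C10-C6 rises to a double bond; no new bond joins two atoms that are apart in the reactant. The reactant `[CH:8]1=[CH:11][C@H:3]2[CH:2]=[CH:9][C@@H:7]1[CH2:10][C@@H:6]2C1CCC1` has two bridgehead carbons, C3 and C7, each with one hydrogen, linked through C11 and C8, through C2 and C9, and through C6 and C10. C6 carries one hydrogen and a cyclobutyl group, and C10 is a methylene carbon. C11-C8 and C9-C2 are drawn double, while C3-C11, C3-C2, C8-C7 and C7-C9 are drawn single. One product is benzene, `[cH:8]1[cH:11][cH:3][cH:2][cH:9][cH:7]1`, whose ring consists of C3, C11, C8, C7, C9 and C2, each with one hydrogen, and whose ring bonds are drawn alike. The other product is vinylcyclobutane, `[CH2:10]=[CH:6]C1CCC1`, in which C6 bears the cyclobutyl group and one hydrogen and C10 is the methylene end of the double bond. Each reaction energy is taken between the separate, relaxed molecules of the two sides; all energies are electronic energies in the gas phase; the two levels differ in how the energy is computed, not in the structures: the geometries are those of B3LYP-D3(BJ)/def2-SVP. This step's reaction energy reads -4.4 kcal/mol at M06-2X/def2-TZVP and -0.9 kcal/mol at ωB97M-V/def2-TZVP; that is a shift of +3.5 kcal/mol. Within the class, over 149 counted steps, the same change of level shifts the reaction energy by +3.3 kcal/mol in the median, by +2.9 kcal/mol to +3.8 kcal/mol in eight of ten; this step, one of those counted, lies inside that span. For a further step in this class, add 3.3 kcal/mol to its reaction energy at M06-2X/def2-TZVP to estimate the one at ωB97M-V/def2-TZVP; 0.5 kcal/mol is the margin, as far as that span reaches from the median; what the margin covers is the shift's spread among the counted steps, not the error of either level. On this step: -4.4 kcal/mol plus 3.3 kcal/mol gives -1.1 kcal/mol; the value computed at ωB97M-V/def2-TZVP is -0.9 kcal/mol, a gap of 0.2 kcal/mol, inside the margin.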